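`CN[CH:5]([OH:15])[CH2:12][CH:13]=[O:11]>>[OH:11][CH:13]=[CH2:12].CN[CH:5]=[O:15]` is the first reaction; `C[C-:1]=[NH2+:9].N[C:3]#[C:7]O>>[H]/[N:9]=[C:1](C)/[C:7](O)=[CH:3]/N` is the second reaction. Do the two barriers keep their order and their distance from each other on the way from electronic energy to free energy?

What goes into the first reaction? It is a single open chain, `CN[CH:5]([OH:15])[CH2:12][CH:13]=[O:11]`. C5 bears a methylamino group, a hydroxyl group made of O15 and H15, one hydrogen and the methylene carbon C12. C12 leads on to C13, the carbon of an aldehyde group whose oxygen is O11. Read from the hydroxyl hydrogen to the aldehyde oxygen, the chain runs H15, O15, C5, C12, C13, O11.

Which bonds change in this chain? O15-H15 breaks and O11-H15 forms: the hydrogen passes from one oxygen to the other. C12-C5 breaks, and the carbon skeleton comes apart at that place. C5-O15 rises to a double bond, C13-C12 rises to a double bond, and C13-O11 drops to a single bond. At the transition state the reacting atoms H15, O15, C5, C12, C13 and O11 form a ring of six atoms.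

What is there at the end that was not there at the start? Two molecules stand where one stood. One is `[OH:11][CH:13]=[CH2:12]`, an enol: O11 now carries the former H15 and is attached to C13, which is joined to C12 by a carbon-carbon double bond. The other is `CN[CH:5]=[O:15]`, a formamide with a methyl group on its nitrogen, whose carbonyl group is made of C5 and O15.

What goes into the second reaction? Two separate molecules do. `C[C-:1]=[NH2+:9]` has a methyl group on C1, a formal negative charge on that carbon, and a double bond from C1 to N9, which is drawn with a formal positive charge and two hydrogens, one of them H9. `N[C:3]#[C:7]O` is an alkyne: C3 bears an amino group, C7 a hydroxyl group, and a triple bond joins C3 and C7.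

Which bonds change between these two? C7-C1 forms and ties the two carbon skeletons into one. N9-H9 breaks and C3-H9 forms: the hydrogen leaves nitrogen and ends on the alkyne carbon that bears the amino group. C7-C3 drops from a triple to a double bond.

What does the second reaction leave? One molecule, `[H]/[N:9]=[C:1](C)/[C:7](O)=[CH:3]/N`, is drawn with no formal charge. N9 keeps one hydrogen and its double bond to C1, an imine group; C1 keeps its methyl group and is now attached to C7. C7 still bears the hydroxyl group, and C3 bears the amino group and H9 at the other end of the new alkene.

Where are the two alike, and where do they part, read off the drawings alone? In each, a hydrogen leaves a heteroatom and ends on another atom. In the first reaction H15 goes from oxygen to oxygen, one bond forms and two break, and a carbon-carbon bond is given up. In the second reaction H9 goes from nitrogen to carbon, two bonds form and one breaks, and a carbon-carbon bond is made. The first starts from a neutral chain drawn with no formal charges; the second starts with formal charges on C1 and N9. On the count of molecules, two molecules go into the second reaction, one into the first reaction; in both a hydrogen is among the atoms whose bonds form or break.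

From where are the barriers counted, and with what method?

The first reaction's barriers are counted from the minimum at the reactant end of the path, the second's from the separated molecules; all stand at ωB97M-V/def2-TZVP on geometries from B3LYP-D3(BJ)/def2-SVP in the gas phase. The frequencies at B3LYP-D3(BJ)/def2-SVP give the zero-point and thermal terms; the temperature is 298.15 K. For the first reaction, in kcal/mol: 23.6 in electronic energy, 20.5 with zero-point energy, 20.3 as an enthalpy, 20.6 as a free energy (harmonic, 1 atm), 20.6 as a free energy (low modes after Grimme, 1 M). The second reaction's barrier in kcal/mol: electronic energy 9.7; with zero-point energy 10.8; enthalpy 9.9; free energy (harmonic, 1 atm) 22.4; free energy (low modes after Grimme, 1 M) 20.6.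

What does zero-point energy do to each barrier? In the calculation, adding zero-point energy moves the first reaction's barrier by -3.1 kcal/mol and the second reaction's by +1.1 kcal/mol: the first reaction's step is the lower by 4.2 kcal/mol.

Which single step is the largest for each reaction? Taken step by step, the largest single step in size is zero-point energy in the first reaction, -3.1 kcal/mol, and the entropy term in the second, +12.5 kcal/mol.

What happens between enthalpy and free energy? From enthalpy to free energy (harmonic, 1 atm) the second reaction's barrier shifts by +12.5 kcal/mol and the first reaction's by +0.3 kcal/mol; 12.2 kcal/mol lies between the two steps, and the higher one is the second reaction's.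

What does the change of standard state do?

Moving the standard state from 1 atm to 1 M lowers the free-energy barrier by 1.9 kcal/mol at 298.15 K (RT ln 24.46) where two molecules become one saddle point, as in the second reaction, and leaves it as it is where one species goes in, as in the first reaction.

What becomes of the order and the distance of the two barriers at the end of the way? The first reaction's barrier is the higher by 13.9 kcal/mol in electronic energy; in free energy (low modes after Grimme, 1 M) nothing is left of the gap: the two are equal.

How do other pairs of one-molecule and two-molecule reactions behave at the step from enthalpy to free energy?

The step from enthalpy to free energy is the higher for the reaction from two molecules, as in 100 of 100 pairs of this kind. Where two molecules must meet, the saddle point has less freedom of motion than the separate molecules; the entropy lost, times the temperature, adds to the free-energy barrier.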